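`c1(N(C[CH:2]=[CH2:4])C(C)=O)c(ccc([c:6]1)Nc1cc(NC2CC2)n2ncc(c2n1)C#N)C1CC1`

Find C2-C6 and C4-C2 in this drawing: `c1(N(C[CH:2]=[CH2:4])C(C)=O)c(ccc([c:6]1)Nc1cc(NC2CC2)n2ncc(c2n1)C#N)C1CC1>>C1CC1c1c2N(C[C@@H:2]([CH2:4])[c:6]2c(Nc2nc3n(c(NC4CC4)c2)ncc3C#N)cc1)C(C)=O`. You will see that no bond breaks outright. C2-C6 forms, and C4-C2 becomes a single bond.

What happens here is a closure of a five-membered ring by an aryl radical onto an allyl group.

Now, what stands around the reacting atoms? C6 is the radical carbon of the benzene ring. One of its ring neighbours bears the amide nitrogen, and the other bears the secondary amine that links to the fused ring system with the cyano group. That amide nitrogen carries an acetyl group and the allyl group. The cyclopropyl group stands on the next ring carbon along from the nitrogen. In the allyl group, C2 is the inner alkene carbon, joined to the methylene on nitrogen, and C4 is the terminal carbon. And the product? There C2 is a ring member, and C4 is a methylene end that bears the unpaired electron.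

What should you ask of the transition state? How close have C2 and C6 come, and how far has C4-C2 stretched? At the transition state you find a C2-C6 length of 2.30 Å in the transition state and C4-C2 at 1.34 Å at the saddle. Set the two sides beside that. The reactant has C4-C2 at 1.32 Å at the path's start. The product has a C4-C2 distance of 1.48 Å in the path's last minimum and C2-C6 at 1.53 Å in the path's last minimum.

Now the energies: gas-phase free energy (low modes after Grimme, 298 K, 1 atm) is meant, counted from the starting minimum. OrbMol v2 (a neural network potential) provided both energies and geometries.

How high is the climb? In the calculation, this step has a barrier that comes to 6.2 kcal/mol. And where does the step finish? The computed step comes with a reaction energy of -28.7 kcal/mol from one end of the path to the other. The barrier belongs to a single initial conformer. The potential approximates ωB97M-V/def2-TZVPD.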